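What can anyone say who has only `COC[CH2:2][S:5][S@:7](C(C)C)=[O:3]>>COC[CH:2]=[S:5].CC(C)[S:7][OH:3]` to look at? The forecaster pictured O3 reaching back over S7 to pluck H2 from C2, and it expected S5-S7 to cleave in the same motion. The step drawn here, read from left to right, is a syn elimination of a thiosulfinate over five centres, giving a thiocarbonyl compound and a sulfenic acid.

The drawing itself settles a few things. C2 carries H2, a methoxymethyl group and S5; S5 is bonded to S7; S7 carries O3 and an isopropyl group. H2-O3 forms, while H2-C2 and S5-S7 break. C2-S5 rises to a double bond and S7-O3 drops to a single bond.

How high should such a step be? The forecaster reasoned that H2, C2, S5, S7 and O3 would close a ring of five atoms. It thought that the electrons would move around that ring in one loop. It argued that S5-S7 would be weak and would give way readily. It reasoned that the sulfur beside C2 should make H2 somewhat acidic. The forecaster judged that the methoxymethyl group should have a small effect. It expected the isopropyl group to work slightly against the ring. The forecaster concluded that the balance should make this step easier than the same elimination from a plain sulfoxide.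

And the hydrogen in flight? The forecaster reasoned that H2 would sit roughly midway between C2 and O3. It expected H2-O3 to be still noticeably longer than in the product. It concluded that the transition state would be central, with H2 closer to O3 than to C2 and neither bond complete.

What has to be known before any energy means anything is the scale. Here the level is ωB97M-V/def2-TZVP//B3LYP-D3(BJ)/def2-SVP in the gas phase, energies are told in electronic energy and a barrier is measured from the reactant at its lowest located minimum, save where something else is named. For the whole step the calculation finds a 23.6 kcal/mol reaction energy at ωB97M-V/def2-TZVP//B3LYP-D3(BJ)/def2-SVP in the gas phase, in electronic energy, between the separate, relaxed molecules of the two sides. How high is the pass on the way there? Computed, the step needs a barrier of 28.9 kcal/mol at ωB97M-V/def2-TZVP//B3LYP-D3(BJ)/def2-SVP in the gas phase, in electronic energy, above the reactant at its lowest located minimum. The blind forecast of 27.0 kcal/mol for the barrier in electronic energy above the reactant at its lowest located minimum at ωB97M-V/def2-TZVP//B3LYP-D3(BJ)/def2-SVP in the gas phase came out 1.9 kcal/mol too low, which counts as a hit.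

Is a single motion behind that pass? The optimised structure has a single imaginary frequency of 1249i cm-1. The path runs in one stage. Which bonds carry the motion? H2-C2 makes up 53% of the stretching of the three forming and breaking bonds in the imaginary mode, H2-O3 makes up 47% of the stretching of the three forming and breaking bonds in the imaginary mode and S5-S7 makes up 0% of the stretching of the three forming and breaking bonds in the imaginary mode. The ring's geometry adds an angle H2-C2-S5-S7 of -2° at the transition state.

Next, where exactly does H2 stand? In the calculation H2-C2 begins with an H2-C2 distance of 1.10 Å at the reactant end of the path and then comes to an H2-C2 distance of 1.41 Å at the transition state. The forecast of 1.40 Å for H2-C2 came out 0.01 Å too short, which counts as a hit. On the receiving side the path ends with an H2-O3 distance of 0.98 Å at the product end of the path and passes through an H2-O3 distance of 1.19 Å at the transition state. The forecast of 1.25 Å for H2-O3 came out 0.06 Å too long, which counts as a hit. The remaining bond has an S5-S7 distance of 2.25 Å at the reactant end of the path and then an S5-S7 distance of 2.60 Å at the transition state.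

Distances alone leave open how the electrons are shared. The charges are IAO charges and the bond orders are of Wiberg's kind, in the IAO basis, at B3LYP-D3(BJ)/def2-SVP. The migrating atom carries 0.15 e on H2 at the reactant end of the path and then 0.24 e on H2 at the transition state. The atom receiving it has -0.80 e on O3 at the reactant end of the path and then -0.64 e on O3 at the transition state. Its sulfur neighbour has 0.92 e on S7 at the reactant end of the path and then 0.64 e on S7 at the transition state.

What do the bonds themselves show at the saddle point? The bond order of H2-C2 at the transition state, 0.40, and that of S5-S7, 0.41, are about the same, and beside them stands an H2-O3 bond order of 0.48 at the transition state. Around the ring the structure also has a C2-S5 bond order of 1.38 and an S7-O3 bond order of 1.08.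

How far has each bond travelled? H2-C2 has made 60% of its change in bond order, H2-O3 has made 58% of its change in bond order and S5-S7 has made 51% of its change in bond order. The three forming and breaking bonds have made 56% of their change in bond order on average, and the structure has a synchronicity of 0.96 at the transition state. Along the path H2-C2 and H2-O3 change together, and H2-C2 and H2-O3 are about equally far along at the transition state. That leaves the place of the saddle point on the path. The blind forecast that the transition state would be central holds: the transition state is central.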